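`C[C:9]1=[CH:7][S:6][C@@H:2]1Br`

Look at the four-membered ring and what hangs on it: C2 carries a bromine and one hydrogen, C9 next to it carries a methyl group, C7 carries one hydrogen, and S6 carries nothing but its two ring bonds, in this reaction: `C[C:9]1=[CH:7][S:6][C@@H:2]1Br>>C/[C:9]([CH:7]=[S:6])=[CH:2]\Br`. What has to change? S6-C2 breaks, and the ring is gone. S6-C7 rises to a double bond, C9-C2 rises to a double bond, and C7-C9 drops to a single bond.

The step drawn here, read from left to right, is a four-electron ring opening of a 2H-thiete.

You now have the bonds; what you still need is the energy. How high is the saddle point on the way from left to right? How far does that number differ from one level to another? And where does the product stand? The saddle point and the minima on both sides were optimised at B3LYP-D3(BJ)/def2-SVP, the geometry's own level. Every other level you meet today is a single point on those geometries. The level is B3LYP-D3(BJ)/def2-SVP in the gas phase, the energies are given in electronic energy and a barrier is counted from the reactant at its lowest located minimum, unless something else is named.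

Start with the shifts. What does the first single point do to the barrier? From B3LYP-D3(BJ)/def2-SVP to B3LYP/6-31G(d)//B3LYP-D3(BJ)/def2-SVP the barrier, counted from the reactant at its lowest located minimum, moves by 0.1 kcal/mol: the two values count as about the same; both barriers are in electronic energy in the gas phase. Keep that basis set and take the next level. From B3LYP-D3(BJ)/def2-SVP to B3LYP-D3(BJ)/6-31G(d)//B3LYP-D3(BJ)/def2-SVP the barrier, counted from the reactant at its lowest located minimum, moves by 0.0 kcal/mol: the two values count as about the same; both barriers are in electronic energy in the gas phase. Now change the basis set once again. From B3LYP-D3(BJ)/def2-SVP to B3LYP-D3(BJ)/def2-TZVP//B3LYP-D3(BJ)/def2-SVP the barrier, counted from the reactant at its lowest located minimum, moves by 0.6 kcal/mol: the two values count as about the same; both barriers are in electronic energy in the gas phase. Next, go back to the basis set of the geometry's own level and change the functional. From B3LYP-D3(BJ)/def2-SVP to PBE0-D3(BJ)/def2-SVP//B3LYP-D3(BJ)/def2-SVP the barrier, counted from the reactant at its lowest located minimum, rises by 3.6 kcal/mol; both barriers are in electronic energy in the gas phase. And with one further functional on that basis set? From B3LYP-D3(BJ)/def2-SVP to ωB97X-D/def2-SVP//B3LYP-D3(BJ)/def2-SVP the barrier, counted from the reactant at its lowest located minimum, rises by 5.6 kcal/mol; both barriers are in electronic energy in the gas phase.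

Only now come the barriers themselves, in that order of levels. Keeping the structures of the saddle point and of the minima on both sides as B3LYP-D3(BJ)/def2-SVP gave them, the barrier in electronic energy above the reactant at its lowest located minimum in the gas phase is 19.6 kcal/mol at B3LYP-D3(BJ)/def2-SVP, 19.5 kcal/mol at B3LYP/6-31G(d), 19.6 kcal/mol at B3LYP-D3(BJ)/6-31G(d), 20.2 kcal/mol at B3LYP-D3(BJ)/def2-TZVP, 23.2 kcal/mol at PBE0-D3(BJ)/def2-SVP and 25.2 kcal/mol at ωB97X-D/def2-SVP.

Now turn to the other end of the path: where does the product lie against the reactant? For the step as drawn, the calculation gives a reaction energy of -9.9 kcal/mol between the reactant and the product, each at its lowest located minimum, in electronic energy at B3LYP-D3(BJ)/def2-SVP in the gas phase. Take the single points in the order you have just heard, and you meet a reaction energy of -9.7 kcal/mol between the reactant and the product, each at its lowest located minimum, in electronic energy at B3LYP/6-31G(d)//B3LYP-D3(BJ)/def2-SVP in the gas phase. Beside it stands a reaction energy of -9.5 kcal/mol between the reactant and the product, each at its lowest located minimum, in electronic energy at B3LYP-D3(BJ)/6-31G(d)//B3LYP-D3(BJ)/def2-SVP in the gas phase. The next basis set brings a reaction energy of -8.7 kcal/mol between the reactant and the product, each at its lowest located minimum, in electronic energy at B3LYP-D3(BJ)/def2-TZVP//B3LYP-D3(BJ)/def2-SVP in the gas phase. The two remaining functionals give a reaction energy of -5.4 kcal/mol between the reactant and the product, each at its lowest located minimum, in electronic energy at PBE0-D3(BJ)/def2-SVP//B3LYP-D3(BJ)/def2-SVP in the gas phase and a reaction energy of -5.6 kcal/mol between the reactant and the product, each at its lowest located minimum, in electronic energy at ωB97X-D/def2-SVP//B3LYP-D3(BJ)/def2-SVP in the gas phase.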